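Study notes on one step, to reread later. The forecaster could see the structures, the bonds that change, the level, the medium and the question. It could see no number from the calculation: no energy, no length, no bond order. Here is the reaction as drawn: `CC(C)(C)O[C:5](/[CH:9]=[N:3]/C)=[N+:2]=[N-:1]>>CC(C)(C)O[c:5]1[cH:9][n:3](C)[n:1][n:2]1`. As drawn, from left to right, this step is a ring closure of an alpha-diazoimine to a 1,2,3-triazole.

Reading it off the drawing: the open chain runs N1-N2-C5-C9-N3. C5 is the diazo carbon, it carries the tert-butoxy group through oxygen, and it is bonded to C9. C9 is the imine carbon, double-bonded to N3, and N3 carries the methyl group. N2 has a formal plus charge and N1 a formal minus charge. The product `C[n:3]1[cH:9][c:5](OC(C)(C)C)[n:2][n:1]1` has a five-membered ring and no formal charges. N3-N1 is the one bond drawn as new. Nothing is marked as breaking, and C9-C5, N3-C9 and N2-N1 change only in order.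

So what would somebody make of this from the structures alone? The forecaster reasoned that the closure simply joined the two chain ends with one new sigma bond. It pictured the lone pair on N3 attacking N1 as the electrophilic end of the chain. It assumed that the imine geometry placed that lone pair toward N1. The forecaster expected little more to be needed than rotation about C5-C9 into a coiled form. It reasoned that the tert-butoxy group would raise the electron density on C5 and N1 as a pi donor. It thought that this would slightly weaken N1 as an electrophile and that it would also help the forming ring. The forecaster judged the net effect of the group on the barrier to be modest. It argued that the barrier would come mainly from coiling the chain and from partly losing the diazo conjugation. The forecaster concluded that a strongly exothermic closure with no bond breaking would reach its transition state early. It expected the distance between N3 and N1 to be still long at that point.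

Now to the calculation. For everything below, energies are given in electronic energy at ωB97M-V/def2-TZVP//B3LYP-D3(BJ)/def2-SVP in the gas phase, unless something else is named, and a barrier is counted from the minimum at the reactant end of the path. First the shape of the path: the path has a single stage. The medium is the next thing to clear away. Going from the gas phase to the SMD (solvation model based on density) continuum model of toluene at B3LYP-D3(BJ)/def2-SVP, in electronic energy, moves the barrier, counted from the reactant at its lowest located minimum, by 0.6 kcal/mol, which counts as about the same. Going from the gas phase to the SMD (solvation model based on density) continuum model of acetonitrile at B3LYP-D3(BJ)/def2-SVP, in electronic energy, moves the barrier, counted from the reactant at its lowest located minimum, by 0.7 kcal/mol, which counts as about the same. Now the height of the climb, method by method: with the saddle point and the minima on both sides kept as optimised at B3LYP-D3(BJ)/def2-SVP, the barrier in electronic energy above the minimum at the reactant end of the path in the gas phase comes to 6.1 kcal/mol at B3LYP-D3(BJ)/def2-SVP, 6.2 kcal/mol at B3LYP/6-31G(d), 6.1 kcal/mol at PBE0-D3(BJ)/def2-SVP, 7.2 kcal/mol at ωB97X-D/def2-SVP and 8.1 kcal/mol at ωB97M-V/def2-TZVP. The blind forecast of 11.0 kcal/mol for the barrier in electronic energy above the minimum at the reactant end of the path at ωB97M-V/def2-TZVP//B3LYP-D3(BJ)/def2-SVP in the gas phase lies 2.9 kcal/mol over the calculated value.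

How much energy does the closure give back over the whole step? The calculation has a reaction energy of -33.6 kcal/mol in electronic energy between the minima at the two ends of the path at ωB97M-V/def2-TZVP//B3LYP-D3(BJ)/def2-SVP in the gas phase.

Where does the new bond stand at the top of the climb? The finished ring has N3-N1 measuring 1.33 Å at the product end of the path. The optimised saddle geometry has N3-N1 measuring 2.37 Å at the transition state. The forecast of 2.20 Å for N3-N1 is 0.17 Å shorter than the calculated value.

Next come the bonding numbers, and bond orders are Wiberg bond orders in the IAO basis and charges are IAO charges, at B3LYP-D3(BJ)/def2-SVP. The new bond comes out as N3-N1 with a bond order of 0.28 at the transition state, and N3-N1 has covered 17% of the way to its product bond order. The chain bonds show C9-C5 with a bond order of 1.15, N3-C9 with a bond order of 1.74 and N2-N1 with a bond order of 2.20. The two nitrogen ends of the closure get charges as well, starting with a charge of -0.30 e on N3 at the reactant end of the path and a charge of -0.28 e on N3 at the transition state. The other end has a charge of -0.09 e on N1 at the reactant end of the path and a charge of -0.06 e on N1 at the transition state. As for the position of the saddle point along the path, the blind forecast that the transition state would be early holds: the saddle point is early.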